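`COc1ccc([C:9](=[O:8])[Si:3](C)(C)C)cc1`

Start with what stands around the reacting atoms, because nothing else can be trusted yet. In every member a silicon atom, Si3, carries three methyl groups and is bonded to C9. C9 is double-bonded to O8 and also carries the one group that varies. The step can be read from a single member, `COc1ccc([C:9](=[O:8])[Si:3](C)(C)C)cc1>>COc1ccc([C:9][O:8][Si:3](C)(C)C)cc1`. Si3-O8 forms. Si3-C9 breaks. C9-O8 drops to a single bond. As drawn, C9 ends the step with two bonds, one to O8 and one to the varied group, while O8 now links C9 to silicon.

What differs, then, and where does it sit? The change lies directly on C9, one bond away from the atom that gives up silicon. Four members place a benzene ring there. In `C[Si:3](C)(C)[C:9](=[O:8])c1ccc(C(F)(F)F)cc1`, `C[Si:3](C)(C)[C:9](=[O:8])c1ccc(C#N)cc1` and `COc1ccc([C:9](=[O:8])[Si:3](C)(C)C)cc1` the ring has a single substituent, on the ring carbon opposite the one bonded to C9: a trifluoromethyl, a cyano and a methoxy group. In `C[Si:3](C)(C)[C:9](=[O:8])c1c(F)c(F)c(F)c(F)c1F` fluorine occupies all five free ring positions, and two of these fluorines stand next to the ring carbon bonded to C9. The fifth member, `CC(C)(C)[C:9](=[O:8])[Si:3](C)(C)C`, has an open group on C9: a carbon bearing three methyl groups.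

Does any of this alter the height of the climb, and by how much? As a basis for every energy in this text, energies are given in electronic energy at ωB97M-V/def2-TZVP//B3LYP-D3(BJ)/def2-SVP in the gas phase, unless something else is named, and a barrier is counted from the reactant at its lowest located minimum. Across the five groups, in rising order of the barrier in electronic energy above the reactant at its lowest located minimum at ωB97M-V/def2-TZVP//B3LYP-D3(BJ)/def2-SVP in the gas phase: the 4-methoxyphenyl member, 27.4 kcal/mol; the 4-(trifluoromethyl)phenyl member, 29.2 kcal/mol, and the tert-butyl member, 29.2 kcal/mol, and the 4-cyanophenyl member, 29.3 kcal/mol, and the pentafluorophenyl member, 29.9 kcal/mol, about the same. What is the width of that spread? The series covers a range of 2.5 kcal/mol between the lowest and the highest value of the barrier in electronic energy above the reactant at its lowest located minimum at ωB97M-V/def2-TZVP//B3LYP-D3(BJ)/def2-SVP in the gas phase in the series. A sceptic asks next whether that width rests on one method alone. The second reckoning gives a range of 2.5 kcal/mol between the lowest and the highest value of the barrier in electronic energy above the reactant at its lowest located minimum at B3LYP-D3(BJ)/def2-SVP in the gas phase in the series.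

Now the energy of the product side, taken one group at a time. The calculation arrives at a reaction energy of 21.1 kcal/mol in electronic energy between the separate, relaxed molecules of the two sides at ωB97M-V/def2-TZVP//B3LYP-D3(BJ)/def2-SVP in the gas phase for the 4-methoxyphenyl member. Beside that stands a reaction energy of 21.7 kcal/mol in electronic energy between the separate, relaxed molecules of the two sides at ωB97M-V/def2-TZVP//B3LYP-D3(BJ)/def2-SVP in the gas phase for the 4-cyanophenyl member. Next comes a reaction energy of 21.9 kcal/mol in electronic energy between the separate, relaxed molecules of the two sides at ωB97M-V/def2-TZVP//B3LYP-D3(BJ)/def2-SVP in the gas phase for the 4-(trifluoromethyl)phenyl member. The fluorinated ring brings a reaction energy of 22.2 kcal/mol in electronic energy between the separate, relaxed molecules of the two sides at ωB97M-V/def2-TZVP//B3LYP-D3(BJ)/def2-SVP in the gas phase for the pentafluorophenyl member. The open group brings a reaction energy of 23.8 kcal/mol in electronic energy between the separate, relaxed molecules of the two sides at ωB97M-V/def2-TZVP//B3LYP-D3(BJ)/def2-SVP in the gas phase for the tert-butyl member.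

The saddle point itself still has to be examined, and the terms need fixing before that: by bond order is meant the Wiberg bond order in the IAO basis, by charge the IAO charge, at B3LYP-D3(BJ)/def2-SVP. Where on the path does it lie? Here, the transition state is central in all five members. How long is the bond that is giving way? The optimised structures have Si3-C9 measuring 2.03 Å at the transition state of the 4-methoxyphenyl member, Si3-C9 measuring 2.05 Å at the transition state of the 4-(trifluoromethyl)phenyl member and Si3-C9 measuring 2.05 Å at the transition state of the 4-cyanophenyl member. Beside these stand Si3-C9 measuring 2.05 Å at the transition state of the pentafluorophenyl member and Si3-C9 measuring 2.07 Å at the transition state of the tert-butyl member.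

A length covers one bond only, so what of the pair? For two of the ring members, on average the two forming and breaking bonds stand at 51% of their change in bond order at the transition state of the 4-methoxyphenyl member, and on average the two forming and breaking bonds stand at 51% of their change in bond order at the transition state of the 4-cyanophenyl member. For two others, on average the two forming and breaking bonds stand at 51% of their change in bond order at the transition state of the 4-(trifluoromethyl)phenyl member, and on average the two forming and breaking bonds stand at 53% of their change in bond order at the transition state of the pentafluorophenyl member. With the open group, on average the two forming and breaking bonds stand at 55% of their change in bond order at the transition state of the tert-butyl member.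

An average can hide an imbalance, so which of the two bonds on silicon has travelled the greater part of its change? The calculation answers this for one member: at the transition state of the 4-methoxyphenyl member, Si3-O8 is further along than Si3-C9.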